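We begin at the moving part, a single bond between two aromatic rings, which we have on the board twice. On the left stands `c1ccc(-c2c[s:2][c:3]3c2cc[cH:7][c:6]3-[c:5]2[c:9]([CH3:8])ccn[cH:10]2)cc1`, case A: C5-C6 joins a pyridine ring, through C5, to the benzene half of a benzothiophene, through C6, and that benzothiophene carries a phenyl group on its thiophene ring. On the right stands `Nc1c[cH:11][c:16](-[n:20]2[cH:14]cc(=O)c3c(=O)n(Cc4ccc(Cl)cc4)c[cH:17][c:18]32)[c:13]([CH3:12])c1`, case B: N20-C16 joins the ring nitrogen of a fused bicyclic system, with a carbonyl group in each ring and a chlorobenzyl group on its other nitrogen, to a benzene ring with an amino group opposite the axis. The step, each time, is a rotation around the bond between two aromatic rings, through the plane. The likeness at the axis is plain to us: in each drawing, a single ring with a methyl group beside the axis meets a fused pair of rings. The difference lies in the axis atoms: case A has carbon at both ends, and case B has nitrogen at its fused end. A neural network potential named OrbMol v2 provided energies and structures.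

We take case A first, walking round the axis atom by atom. Around C5-C6 of case A, C10 bears a hydrogen, C9 bears a methyl group, C7 bears a hydrogen and C3 belongs to a fused ring. Those four atoms set the two edges of the turn. At the saddle point C9 of case A faces C7 and C10 faces C3. Now we follow the rings through the motion. The twist about C5-C6 of case A is about 80° in the form it leaves, 1° at the saddle and about 70° in the form it reaches. The torsion C9-C5-C6-C3 of case A measures -179° in the transition structure. On the methyl edge, we look at the hydrogens. At the saddle point, where C9 of case A meets C7, H8···H7 is down to 1.92 Å. On the other edge, S2 sits directly on C3, and C10 brings its hydrogen toward it. Where C10 of case A passes C3, the nearest approach is H10···S2 at 2.17 Å. Next we check the axis itself and the angle at C6. In the form it leaves C5-C6 of case A is 1.49 Å, at the saddle point 1.51 Å, in the form it reaches 1.49 Å. At the saddle point the angle C5-C6-C3 of case A comes to 126°; it is 121° in the form it leaves and 121° in the form it reaches. Now we turn to the energy. Barriers start from the starting minimum, in gas-phase electronic energy. On that scale we read a climb of 14.2 kcal/mol to the saddle point for case A. Each barrier comes from one starting conformer only. The end of case A lies at 0.6 kcal/mol against the start, which counts as level. The potential aims to copy ωB97M-V in def2-TZVPD.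

Case B gets the same walk. Of the four atoms beside the axis of case B, C14 bears a hydrogen, C18 belongs to a fused ring, C11 bears a hydrogen and C13 bears a methyl group. In the flat form of case B C18 lines up with C11, and C14 with C13. Here C18 is a ring-fusion carbon, and its neighbour in the second ring bears H17, which reaches toward C11. On the edge where C18 of case B faces C11, the closest contact at the transition state is H17···H11 at 1.93 Å. Where C14 of case B passes C13, the nearest approach is H14···H12 at 1.98 Å. We follow the turn again. The twist about N20-C16 of case B moves from about 85° through 8° in the transition structure to about 85°. The torsion C18-N20-C16-C13 of case B measures 164° at the transition state. The angle C18-N20-C16 of case B moves from 122° through 125° in the transition state to 122°. N20-C16 of case B is 1.44 Å in the form it leaves, 1.45 Å in the transition structure and 1.44 Å in the form it reaches. The same scale gives a climb of 26.1 kcal/mol to the saddle point for case B. End minus start of case B comes to 0.2 kcal/mol, and the two count as level. Each molecule has one computed saddle point here, and others may exist.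

We now set the two saddle points side by side on the board. The barrier of case B is 11.9 kcal/mol higher than that of case A. The axis atoms differ, and the rings around them carry different atoms and groups. These are different molecules, so a gap in barrier need not come from the axis alone.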